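On the left of `C[SiH:4](C)[O:1]/[CH:7]=[CH:6]\[CH:3]=[N:5]\c1ccccc1Cl>>C[SiH:4](C)[N:5](c1ccccc1Cl)/[CH:3]=[CH:6]\[CH:7]=[O:1]`, a silicon atom, Si4, bearing two methyl groups and one hydrogen sits on O1, and an aryl ring sits on N5. The step drawn here, read from left to right, is a 1,5-shift of a silyl group from oxygen to nitrogen.

The reactant is one open chain of five atoms between the two heteroatom ends: O1 is bonded to C7, C7 is double-bonded to C6, C6 is singly bonded to C3, and C3 is double-bonded to N5. C7, C6 and C3 each carry one hydrogen and no other group. As drawn, O1 and C3 stand cis across the C6-C7 double bond. The oxygen end is therefore an oxygen on an alkene carbon, capped by silicon, and the nitrogen end is an imine nitrogen. The aryl ring on N5 has its chlorine on the carbon next to the one bonded to N5, and none of the bonds of that ring changes. The two methyl groups and the hydrogen stay on Si4.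

At silicon, N5-Si4 forms and O1-Si4 breaks. Along the chain, C3-C6 rises to a double bond and C7-O1 rises to a double bond, while N5-C3 drops to a single bond and C6-C7 drops to a single bond. The product has a new aldehyde group at C7, with O1 free of silicon, and N5 now bears Si4, the aryl ring and C3.

Counted from the reactant at its lowest located minimum: electronic energies, gas phase, geometries from B3LYP-D3(BJ)/def2-SVP throughout. This step's barrier reads 8.3 kcal/mol at B3LYP/def2-SVP and 5.9 kcal/mol at B3LYP-D3(BJ)/def2-SVP, a move by -2.4 kcal/mol. The 45 steps of its class computed alike show -1.5 kcal/mol in the median for that change, eight of ten between -3.9 kcal/mol and -0.8 kcal/mol: this step lies inside that span. What to allow for on a next step of this class computed alike: 2.4 kcal/mol around the barrier at B3LYP/def2-SVP with the class's median added, as in eight of ten or more of these steps. Held against this step: the sum, 6.8 kcal/mol, lies 0.9 kcal/mol from the barrier at B3LYP-D3(BJ)/def2-SVP, 5.9 kcal/mol: inside the allowance; taken as it is, the barrier at B3LYP/def2-SVP misses that at B3LYP-D3(BJ)/def2-SVP by 2.4 kcal/mol; the 45 steps counted do not include this step.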